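The diene `Cl[C:3]1=[CH:5][CH:4]=[CH:9]C1` is a five-membered ring whose four diene carbons are C3, C5, C4 and C9; chlorine sits on the terminus C3, while C9 at the other end bears hydrogen. In the alkene partner `[CH2:7]=[C:6](Br)C=O`, C6 carries both bromine and the aldehyde group, and C7 is an unsubstituted methylene end. As drawn, C3-C7 forms and C9-C6 forms. C3-C5, C4-C9 and C7-C6 each drop to a single bond, and C5-C4 rises to a double bond. The product `O=C[C@:6]1(Br)[CH2:7][C@:3]2(Cl)[CH:5]=[CH:4][C@H:9]1C2` is a bicyclic frame in which C3 and C6 have no hydrogen left. The reacting atoms form a ring of six atoms at the transition state, which is endo and has the aldehyde's carbonyl group s-cis to the reacting C7-C6 double bond.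

The forecaster reasoned that bromine and the aldehyde group on C6 make the alkene a willing partner for the diene. It reasoned that the new bond to the doubly substituted C6 would cost extra energy against the unsubstituted parent pair. The chlorine on C3 was expected to pull density from the diene and to hinder approach at that end, so the barrier should lie somewhat above the parent's. For the reaction energy, the forecaster argued that trading two pi bonds for two sigma bonds should release much energy. It thought that the two halogen-bearing saturated centres and the lost conjugation of carbonyl and alkene would trim that release.

A convention comes before any energy: barriers are counted from the separated molecules; unless something else is named they are given in electronic energy, in the gas phase, at ωB97M-V/def2-TZVP//B3LYP-D3(BJ)/def2-SVP. For this saddle point the calculation finds a 12.1 kcal/mol barrier in electronic energy above the separated molecules at ωB97M-V/def2-TZVP//B3LYP-D3(BJ)/def2-SVP in the gas phase. On the height of the climb, the blind forecast of 18.0 kcal/mol for the barrier in electronic energy above the separated molecules at ωB97M-V/def2-TZVP//B3LYP-D3(BJ)/def2-SVP in the gas phase was 5.9 kcal/mol too high. The product side lies at a reaction energy of -32.6 kcal/mol in electronic energy between the separate, relaxed molecules of the two sides at ωB97M-V/def2-TZVP//B3LYP-D3(BJ)/def2-SVP in the gas phase. The blind forecast of -30.0 kcal/mol for the reaction energy in electronic energy between the separate, relaxed molecules of the two sides at ωB97M-V/def2-TZVP//B3LYP-D3(BJ)/def2-SVP in the gas phase was 2.6 kcal/mol too high.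

The same saddle point carries other numbers once the kind of energy changes. Including vibrations at their lowest level leads to a 13.7 kcal/mol barrier in electronic energy with zero-point energy above the separated molecules at ωB97M-V/def2-TZVP//B3LYP-D3(BJ)/def2-SVP in the gas phase. The thermal step beyond that yields a 13.1 kcal/mol barrier in enthalpy above the separated molecules at ωB97M-V/def2-TZVP//B3LYP-D3(BJ)/def2-SVP in the gas phase. The free energy of activation is the difference in free energy between the transition state and the chosen starting point, with thermal and entropic terms both included. Here it amounts to a 27.2 kcal/mol barrier in free energy (harmonic, 1 atm) above the separated molecules at ωB97M-V/def2-TZVP//B3LYP-D3(BJ)/def2-SVP in the gas phase. Treating the low modes differently leaves a 27.6 kcal/mol barrier in free energy (low modes after Grimme, 1 atm) above the separated molecules at ωB97M-V/def2-TZVP//B3LYP-D3(BJ)/def2-SVP in the gas phase. With the other standard state one obtains a 25.3 kcal/mol barrier in free energy (harmonic, 1 M) above the separated molecules at ωB97M-V/def2-TZVP//B3LYP-D3(BJ)/def2-SVP in the gas phase.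

Next, the geometries are kept and the level is varied: the barrier in electronic energy above the separated molecules in the gas phase, always with the saddle point and the minima on both sides as optimised at B3LYP-D3(BJ)/def2-SVP, comes to 5.5 kcal/mol at B3LYP-D3(BJ)/def2-SVP, 16.4 kcal/mol at B3LYP/6-31G(d), 14.4 kcal/mol at ωB97X-D/def2-TZVP and 12.1 kcal/mol at ωB97M-V/def2-TZVP. Against the geometry's own level, going from B3LYP-D3(BJ)/def2-SVP to B3LYP/6-31G(d)//B3LYP-D3(BJ)/def2-SVP, in electronic energy in the gas phase, raises the barrier, counted from the separated molecules, by 10.9 kcal/mol. Likewise, going from B3LYP-D3(BJ)/def2-SVP to ωB97X-D/def2-TZVP//B3LYP-D3(BJ)/def2-SVP, in electronic energy in the gas phase, raises the barrier, counted from the separated molecules, by 8.9 kcal/mol.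

The medium comes at the end. For toluene, going from the gas phase to the SMD (solvation model based on density) continuum model of toluene at B3LYP-D3(BJ)/def2-SVP, in electronic energy, raises the barrier, counted from the separated molecules, by 1.5 kcal/mol. For acetonitrile, going from the gas phase to the SMD (solvation model based on density) continuum model of acetonitrile at B3LYP-D3(BJ)/def2-SVP, in electronic energy, raises the barrier, counted from the separated molecules, by 2.2 kcal/mol.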